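What sits on and next to the reacting atoms as drawn? In the nitrone `C1CC1[N+:9](=[CH2:8])[O-:7]`, C8 is a methylene end, double-bonded to N9 and carrying two hydrogens. N9 bears the formal positive charge and a cyclopropyl group. O7 is single-bonded to N9 and bears the formal negative charge. In the alkene `CC/[CH:3]=[CH:1]/C=O`, a double bond joins C1 and C3. C3 carries an ethyl group and one hydrogen, and C1 carries an aldehyde group and one hydrogen. The ethyl and aldehyde groups stand trans across C1-C3.

The whole step reads `C1CC1[N+:9](=[CH2:8])[O-:7].CC/[CH:3]=[CH:1]/C=O>>CC[C@@H:3]1[O:7][N:9](C2CC2)[CH2:8][C@H:1]1C=O`. The step drawn here, read from left to right, is a 1,3-dipolar cycloaddition of a nitrone to an alkene.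

Which atoms of the two molecules meet? Two bonds form, both between the molecules. C8 of the nitrone meets C1, the alkene carbon with the aldehyde group, in the new bond C8-C1. O7 meets C3, the alkene carbon with the ethyl group, in the new bond O7-C3.

What becomes of the two double bonds between the reacting atoms? C8-N9 drops to a single bond, and C1-C3 drops to a single bond. The aldehyde group, the ethyl group and the cyclopropyl group are carried through the step unchanged as drawn.

What shape does the saddle point have? There the reacting atoms form a ring of five atoms, and the transition state is exo, with the aldehyde's carbonyl group s-trans to the C1-C3 double bond.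

What is new in the product? A five-membered ring of O7, N9, C8, C1 and C3 has closed, and N9 and O7 carry no formal charge. C1 and C3 are now stereocentres, with the aldehyde group on C1 and the ethyl group on C3.

Gas phase, electronic energies, barriers from the separated molecules; the geometries come from B3LYP-D3(BJ)/def2-SVP.

Between B3LYP/def2-SVP and B3LYP-D3(BJ)/def2-SVP this step's barrier moves by -8.9 kcal/mol: from 17.5 kcal/mol to 8.6 kcal/mol. Of its class 299 steps are computed alike: for them that move has a median of -8.6 kcal/mol, and eight of ten lie between -10.1 kcal/mol and -7.3 kcal/mol: this step lies inside that span. What to allow for on a next step of this class computed alike: 1.5 kcal/mol around the barrier at B3LYP/def2-SVP with the class's median added, as in eight of ten or more of these steps. This step's own sum, 8.9 kcal/mol, misses its barrier at B3LYP-D3(BJ)/def2-SVP by 0.3 kcal/mol: within the allowance.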